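Student: How can one saddle point have several barriers, and which of them is the barrier?

Tutor: Every one of those numbers belongs to the same saddle point, and they differ in what is being quoted. Let us start from the structures, and then take the numbers one at a time. Here is the step: `CC(C)C[C:9](C)(C)[C:8](=O)[N-:3][Cl:6]>>CC(C)C[C:9](C)(C)[N:3]=[C:8]=O.[Cl-:6]`. On the left, C8 carries a doubly bonded oxygen and has two further neighbours. One neighbour is N3, which bears the negative charge and the chlorine Cl6. The other is C9, a carbon with two methyl groups and an isobutyl group on it. Reading across the arrow, one bond forms and two break: C9-N3 forms, C9-C8 breaks and N3-Cl6 breaks. C8-N3 rises to a double bond, and the chlorine leaves as a chloride ion.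

The step drawn here, read from left to right, is a Hofmann rearrangement of an N-haloamide anion to an isocyanate and a halide ion.

Now your question can be put more exactly. How high does the saddle point stand above the reactant? How far does that height move from one kind of energy to the next? And how far does it move when the structures stay and the level of theory changes?

We need a convention before any number means anything: unless something else is named, an energy here is an electronic energy at ωB97M-V/def2-TZVP on geometries from B3LYP-D3(BJ)/ma-def2-SVP (with p functions on hydrogen) in a conductor-like polarizable continuum model of water and a barrier is counted from the reactant at its lowest located minimum; the geometries were optimised in that medium too. Counted that way, the calculation finds a barrier that comes to 21.3 kcal/mol in electronic energy above the reactant at its lowest located minimum at ωB97M-V/def2-TZVP//B3LYP-D3(BJ)/ma-def2-SVP (with p functions on hydrogen) in a conductor-like polarizable continuum model of water.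

Zero-point energy is the next kind on the way, and with it the step has a barrier that comes to 19.7 kcal/mol in electronic energy with zero-point energy above the reactant at its lowest located minimum at ωB97M-V/def2-TZVP//B3LYP-D3(BJ)/ma-def2-SVP (with p functions on hydrogen) in a conductor-like polarizable continuum model of water. Enthalpy comes after that, and the step shows a barrier that comes to 20.0 kcal/mol in enthalpy above the reactant at its lowest located minimum at ωB97M-V/def2-TZVP//B3LYP-D3(BJ)/ma-def2-SVP (with p functions on hydrogen) in a conductor-like polarizable continuum model of water.

The free energy of activation is the difference in Gibbs free energy between the saddle point and the reactant, the quantity that enters the rate of a step. With the harmonic treatment, the calculation arrives at a barrier that comes to 18.6 kcal/mol in free energy (harmonic, 1 atm) above the reactant at its lowest located minimum at ωB97M-V/def2-TZVP//B3LYP-D3(BJ)/ma-def2-SVP (with p functions on hydrogen) in a conductor-like polarizable continuum model of water. Treating the low modes after Grimme yields a barrier that comes to 19.0 kcal/mol in free energy (low modes after Grimme, 1 atm) above the reactant at its lowest located minimum at ωB97M-V/def2-TZVP//B3LYP-D3(BJ)/ma-def2-SVP (with p functions on hydrogen) in a conductor-like polarizable continuum model of water.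

The standard state is the last setting to change. The harmonic treatment now stands at a barrier that comes to 18.6 kcal/mol in free energy (harmonic, 1 M) above the reactant at its lowest located minimum at ωB97M-V/def2-TZVP//B3LYP-D3(BJ)/ma-def2-SVP (with p functions on hydrogen) in a conductor-like polarizable continuum model of water. The treatment after Grimme stands at a barrier that comes to 19.0 kcal/mol in free energy (low modes after Grimme, 1 M) above the reactant at its lowest located minimum at ωB97M-V/def2-TZVP//B3LYP-D3(BJ)/ma-def2-SVP (with p functions on hydrogen) in a conductor-like polarizable continuum model of water.

The same comparison of kinds exists at the level of the geometries as well. At B3LYP-D3(BJ)/ma-def2-SVP (with p functions on hydrogen) in a conductor-like polarizable continuum model of water, free energy (harmonic, 1 atm) in place of electronic energy lowers the barrier, counted from the reactant at its lowest located minimum, by 2.7 kcal/mol.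

Next, keep the structures as they are and change only the level of theory. One set of structures, the saddle point and the minima on both sides as optimised at B3LYP-D3(BJ)/ma-def2-SVP (with p functions on hydrogen), gives a barrier in electronic energy above the reactant at its lowest located minimum in a conductor-like polarizable continuum model of water of 13.3 kcal/mol at B3LYP-D3(BJ)/ma-def2-SVP (with p functions on hydrogen), 14.5 kcal/mol at B3LYP-D3(BJ)/def2-TZVP, 20.3 kcal/mol at ωB97X-D/def2-TZVP and 21.3 kcal/mol at ωB97M-V/def2-TZVP.

That leaves where the step leads: to the isocyanate `CC(C)CC(C)(C)N=C=O` and the chloride ion `[Cl-]`. The step shows a reaction energy of -50.4 kcal/mol in electronic energy between the minima at the two ends of the path at B3LYP-D3(BJ)/ma-def2-SVP (with p functions on hydrogen) in a conductor-like polarizable continuum model of water. It also carries a reaction energy of -42.5 kcal/mol in electronic energy between the minima at the two ends of the path at ωB97M-V/def2-TZVP//B3LYP-D3(BJ)/ma-def2-SVP (with p functions on hydrogen) in a conductor-like polarizable continuum model of water.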